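Take the bonds that have to be made and broken in this reaction: `[H]/N=[C:5](\N)[NH:6][C:4](C)=[C:2](C)C>>[H]/N=[C:5](\N)[C:2](C)(C)/[C:4](C)=[N:6]/[H]`. C5-C2 forms and N6-C5 breaks: one bond made, one bond broken. The steps of its class are taken from two public data sets and computed anew: those in which the same pattern of bonds between the same elements forms, breaks and changes in order.

What are you looking at on the left? Start at C5 in the reactant. It carries three nitrogens: an imine nitrogen with one hydrogen, an amino nitrogen with two hydrogens, and N6. That makes the reactant a guanidine. And what lies beyond N6? N6 carries one hydrogen and links C5 to C4, and C4 is an alkene carbon with a double bond to C2. C4 carries one methyl group and C2 carries two, so every position on that alkene is taken.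

Where does C5 find its new partner? C5 and C2 are linked through N6 and C4 in the reactant. What happens to the bonds between them? N6-C4 rises to a double bond, and C4-C2 drops to a single bond. Do any hydrogens change place? Look at N6: its hydrogen stays on it, and the two nitrogens on C5 keep theirs.

What is new in the product, then? C2 is now a saturated carbon with four carbon neighbours: its two methyl groups, C4 and C5. C5 now heads an amidine, and N6 is an imine nitrogen on C4. At the saddle point, the reacting atoms C5, N6, C4 and C2 form a ring of four atoms.

Counted from the minimum at the reactant end of the path: electronic energies, gas phase, geometries from B3LYP-D3(BJ)/def2-SVP throughout. -0.3 kcal/mol: by so much this step's barrier moves from B3LYP/def2-SVP, 67.0 kcal/mol, to B3LYP-D3(BJ)/def2-SVP, 66.7 kcal/mol. In its class, 196 steps computed alike, the same change comes to -0.1 kcal/mol in the median and to between -1.3 kcal/mol and +0.7 kcal/mol in eight of ten: this step lies inside that span. The class's median move, -0.1 kcal/mol, is small: what counts on a next step of this class computed alike is the allowance: the barrier at B3LYP/def2-SVP with the median added came within 1.2 kcal/mol of the barrier at B3LYP-D3(BJ)/def2-SVP in eight of ten or more of these steps. For this step too the sum came within the allowance: 66.9 kcal/mol, 0.2 kcal/mol from its barrier at B3LYP-D3(BJ)/def2-SVP; without the median added the miss is 0.3 kcal/mol; this step is itself among the 196 steps counted.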